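`N[C:9](=O)[N:2](O)[C:8](O)=[O:1]`

Bonds to settle: C9-O1 to make and N2-C9 to break, in `N[C:9](=O)[N:2](O)[C:8](O)=[O:1]>>N[C:9](=O)[O:1]/[C:8](O)=[N:2]/O`. A carbon-oxygen bond forms, a carbon-nitrogen bond breaks, a carbon-nitrogen single bond becomes a double bond and a carbon-oxygen double bond becomes a single bond: this pattern the step shares with the other members of its class, steps that start from one molecule, all from two public data sets, all recomputed alike. In the steps of one class the same bonds change and the same ones share an atom; the members have at most 10 non-hydrogen atoms.

The reactant is an open chain built around N2, a nitrogen with three single bonds: one to a hydroxyl group, one to C9 and one to C8. C9 is a carbonyl carbon that also carries an amino group. C8 is a carboxyl carbon: it carries a hydroxyl group and is double-bonded to O1. O1 and C9 are three bonds apart as drawn, linked through C8 and N2. Neither side carries a formal charge. In the same step C9 shifts from N2 to O1 with its amino group and its carbonyl oxygen, N2-C8 rises to a double bond and C8-O1 drops to a single bond. At the saddle point C9, N2, C8 and O1 stand in a ring of four atoms. New in the product: O1 now bridges C8 and C9, and a double bond joins C8 to N2, with C8 bearing O1, a hydroxyl group and N2, and N2 bearing C8 and a hydroxyl group.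

Both barriers are electronic energies in the gas phase, counted from the minimum at the reactant end of the path, on geometries from B3LYP-D3(BJ)/def2-SVP. +0.3 kcal/mol: by so much this step's barrier moves from B3LYP/def2-SVP, 56.5 kcal/mol, to B3LYP-D3(BJ)/def2-SVP, 56.8 kcal/mol. The class's own record, 122 steps computed alike: a median move of +0.3 kcal/mol, eight of ten from -0.5 kcal/mol to +1.0 kcal/mol: this step lies inside that span. The class's median move is small, +0.3 kcal/mol, so it is the allowance that counts; take the barrier at B3LYP/def2-SVP of a next step computed alike and add the median of its class; the barrier at B3LYP-D3(BJ)/def2-SVP should lie within 0.8 kcal/mol of that: in the class itself that held for eight of ten or more of the steps. This step's own barriers, 56.5 kcal/mol at B3LYP/def2-SVP and 56.8 kcal/mol at B3LYP-D3(BJ)/def2-SVP, differ by 0.3 kcal/mol; once the median is added the distance is 0.0 kcal/mol (the sum: 56.8 kcal/mol): within the allowance. This step is one of the 122 steps counted.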